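`Clc1ccc([N:7]=[N+:9]=[N-:8])cc1.C[C:4]([N+](=O)[O-])=[CH2:5]>>C[C@:4]1([N+](=O)[O-])[N:7](c2ccc(Cl)cc2)[N:9]=[N:8][CH2:5]1`

`C[N:7]=[N+:9]=[N-:8].C[C:4]([N+](=O)[O-])=[CH2:5]>>C[N:7]1[N:9]=[N:8][CH2:5][C@:4]1(C)[N+](=O)[O-]`

The two reactions shown share their class: either one, taken from left to right as drawn, is a 1,3-dipolar cycloaddition of an azide to an alkene.

Shared by the 4-chlorophenyl member and the methyl member: the alkene on the left-hand side, with C4 carrying a methyl group and a nitro group and C5 as its methylene end, and the azide chain N7, N9, N8, with N9 in the middle and N8 at the free end. Each left-hand side is two separate molecules, the azide and the alkene. Each right-hand side is one molecule, holding a ring of five atoms that runs C4, N7, N9, N8, C5. The bond changes are the same in both members. N7-C4 forms and N8-C5 forms; the right-hand side has these two bonds and the left-hand side has neither. C4-C5 drops to a single bond. N7-N9 drops to a single bond. The formal charges on N9 and N8 are gone on the right-hand side.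

The one group that is changed sits on N7: a 4-chlorophenyl group in the 4-chlorophenyl member, a methyl group in the methyl member. N7 is an atom whose bonds change, so the group stands directly on such an atom, on the left-hand side at the end of the azide chain and on the right-hand side on a ring nitrogen bonded to C4. In the 4-chlorophenyl member the chlorine is further off, on the benzene ring, opposite the carbon bonded to N7. The methyl group on C4 is a separate one, present in both members.

A reaction energy is, for both members, the difference between the separate, relaxed molecules of the two sides, left-hand side subtracted from right-hand side; the level B3LYP-D3(BJ)/def2-SVP and electronic energy are common to the four reaction energies; two reaction energies within 1.0 kcal/mol of each other are too close to call; otherwise the more negative one is named as the lower; the structures of reactants and products were optimised once, in the gas phase, and both media use them.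

The 4-chlorophenyl member has a reaction energy of -26.6 kcal/mol in the gas phase, the methyl member one of -29.8 kcal/mol; the methyl member's reaction energy is the lower of the two, by 3.2 kcal/mol.

In a conductor-like polarizable continuum model of toluene the 4-chlorophenyl member shows a reaction energy of -26.9 kcal/mol, the methyl member one of -30.1 kcal/mol; the methyl member's reaction energy is the lower of the two, by 3.2 kcal/mol.

Run the methyl member's reaction forwards and the 4-chlorophenyl member's backwards, on paper: the energy of that exchange is the methyl member's reaction energy less the 4-chlorophenyl member's.

On going from the gas phase to the conductor-like model of toluene the reaction energy of the 4-chlorophenyl member shifts by -0.3 kcal/mol, the one of the methyl member by -0.3 kcal/mol: the difference stays at -3.2 kcal/mol, the same to the tenth.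

For 837 counted pairs from 758 reactions of the class, by size, reaction energies shift by 0.5 kcal/mol in the median and differences change by 0.3 kcal/mol; eight in ten differences change by no more than 0.7 kcal/mol; for the 574 pairs that can be ranked in the gas phase, the ranking in the conductor-like model of toluene is the same in 541, reversed in none and too close to call in 33; the pairs counted for the class include this pair.

For one more pair from the class, the difference in the conductor-like model of toluene can be put equal to the one in the gas phase, a rule that is off by 0.7 kcal/mol or less eight times out of ten; in 541 of the 574 ranked pairs the lower member stays the same; single reaction energies are shifted more, but less than twice as much: 0.5 kcal/mol against 0.3 kcal/mol in the median; what is measured is the change of medium, not the error of the continuum model.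

The rule holds exactly here: the difference is the same to the tenth at both settings; the methyl member stays the lower member, in the gas phase and in the conductor-like model of toluene.

How often such an estimate holds was counted on some computed cases of the class; for further cases it may hold less often.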